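Start with what sits around the reacting atoms in `CN(C)C(=O)[C:11]1=[CH:10][CH:8]=[CH:9][CH2:1][CH2:13]1`. This is a six-membered carbon ring with a dimethylamide group on C11. C11 carries a double bond to C10, and a second double bond runs from C8 to C9, with C10 and C8 joined by a single bond, so the ring holds a conjugated diene with the amide carbonyl attached at one end. C1 and C13 are the two ring methylene carbons, bonded to each other; C13 stands next to C11, the carbon with the amide group, and C1 stands next to C9, which bears a plain hydrogen. The partner, `[CH2:5]=[CH2:4]`, has hydrogens alone on C5 and C4. The reaction as drawn is `CN(C)C(=O)[C:11]1=[CH:10][CH:8]=[CH:9][CH2:1][CH2:13]1.[CH2:5]=[CH2:4]>>CN(C)C(=O)[c:11]1[cH:10][cH:8][cH:9][cH:1][cH:13]1.[CH3:5][CH3:4]`. The step drawn here, read from left to right, is a transfer of two hydrogens from a dihydroarene to an alkene, drawn as one step. The hydrogens that move are H1 on C1 and H13 on C13, one from each methylene carbon of the ring; each of these carbons keeps its other hydrogen. Two bonds break, H1-C1 and C13-H13, and two form, H1-C5 and H13-C4. On the partner's side, C5-C4 drops to a single bond, and the partner leaves as ethane, each of its carbons now bearing three hydrogens. On the ring's side, C1-C13, C1-C9, C13-C11 and C10-C8 gain double-bond character, while C11-C10 and C8-C9 give up their drawn double bonds. The new ring is a benzene ring, with the dimethylamide group still on C11 and one hydrogen on each of the other five ring carbons. Geometries from B3LYP-D3(BJ)/def2-SVP; on them electronic energies in the gas phase, barriers from the separated molecules. This step's barrier reads 21.4 kcal/mol at B3LYP-D3(BJ)/def2-SVP and 26.1 kcal/mol at B3LYP-D3(BJ)/def2-TZVP, a move by +4.7 kcal/mol. Eight of ten of the 33 steps of its class computed alike show a move between +3.4 kcal/mol and +4.9 kcal/mol, with a median of +4.1 kcal/mol: this step lies inside that span. The barrier at B3LYP-D3(BJ)/def2-SVP with the class's median added came within 0.8 kcal/mol of the barrier at B3LYP-D3(BJ)/def2-TZVP in eight of ten or more of these steps: allow for as much on a next step of the class. For this step the sum is 25.5 kcal/mol and the barrier at B3LYP-D3(BJ)/def2-TZVP 26.1 kcal/mol: 0.6 kcal/mol apart, within the allowance; taken as it is, the barrier at B3LYP-D3(BJ)/def2-SVP misses that at B3LYP-D3(BJ)/def2-TZVP by 4.7 kcal/mol; this step is one of the 33 steps counted.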